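Which bond has come further at the transition state, the one being made or the one being lost? We put the step on the board: `CC[CH2:4][C@:3]([O-:6])([O:1]C)[C:9](CC)=[O:2]>>CC[CH2:4][C@:9](CC)([C:3](=[O:6])[O:1]C)[O-:2]`. The step drawn here, read from left to right, is a 1,2-shift of a carbon group in the alkoxide adduct of an aliphatic 1,2-diketone, the migration step of the benzilic ester rearrangement.

We read the left side. C3 carries four groups: the negatively charged oxygen O6, the methoxy oxygen O1, the propyl chain through its methylene carbon C4, and the carbonyl carbon C9. C9 also holds an ethyl group and the carbonyl oxygen O2. On the right, C4 is bonded to C9, and C3 is an ester carbon. So C4-C9 forms and C3-C4 breaks, with the propyl chain crossing between two neighbouring carbons. O6-C3 rises to a double bond, C9-O2 drops to a single bond, and the negative charge passes from O6 to O2.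

How long are the two bonds at the ends of this crossing? For a scale, the calculation has C3-C4 at 1.56 Å at the reactant end of the path and C4-C9 at 1.57 Å at the product end of the path. How stretched are they at the saddle point? The optimised structure has C4-C9 at 2.23 Å and C3-C4 at 2.10 Å at the transition state.

Lengths alone leave us short of a measure of progress, and we turn to bond orders. The charges are IAO charges and the bond orders are of Wiberg's kind, in the IAO basis, at B3LYP-D3(BJ)/ma-def2-SVP (with p functions on hydrogen). The saddle point has C4-C9 with a bond order of 0.27 at the transition state and C3-C4 with a bond order of 0.40. C4-C9 stands at 29% of its change in bond order, and C3-C4 stands at 58% of its change in bond order. As for the two bonds at the migrating carbon, at the transition state, C4-C9 is less advanced than C3-C4.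

Where does that put the saddle point between reactant and product? The two forming and breaking bonds have made 43% of their change in bond order on average at the transition state, and this is a central transition state. The path runs in one stage.

What about the bonds to oxygen? We find O6-C3 with a bond order of 1.43 at the transition state, C9-O2 with a bond order of 1.52 and C3-O1 with a bond order of 0.94.

And what charge does the migrating carbon carry as it crosses? For C4 we have -0.27 e on C4 at the reactant end of the path and -0.35 e on C4 at the transition state.

Now we ask how high the step climbs. Unless the sentence names something else, read every energy as electronic energy at ωB97M-V/def2-TZVP on geometries from B3LYP-D3(BJ)/ma-def2-SVP (with p functions on hydrogen) in a conductor-like polarizable continuum model of water and every barrier as measured from the reactant at its lowest located minimum; the geometries were optimised in that medium too. The calculation gives a barrier of 25.4 kcal/mol at ωB97M-V/def2-TZVP//B3LYP-D3(BJ)/ma-def2-SVP (with p functions on hydrogen) in a conductor-like polarizable continuum model of water, in electronic energy, above the reactant at its lowest located minimum.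

Where does the step end? The computed profile closes with a -6.3 kcal/mol reaction energy at ωB97M-V/def2-TZVP//B3LYP-D3(BJ)/ma-def2-SVP (with p functions on hydrogen) in a conductor-like polarizable continuum model of water, in electronic energy, between the reactant and the product, each at its lowest located minimum.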